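In `C[Si](C)(C)O[C:6]1=[CH:7][CH2:5][CH:9]=[C:11](C)[CH2:4]1>>C[Si](C)(C)O[c:6]1[cH:7][cH:5][cH:9][c:11](C)[cH:4]1.[H][H]`, where H5-H4 has to be made and H5-C5 and C4-H4 have to be broken, what does the barrier come to in two kinds of calculation, and what is to be allowed for on a next step of its class? The step drawn here, read from left to right, is a loss of dihydrogen from a cyclohexa-1,4-diene to an arene. The reactant `C[C:11]1=[CH:9][CH2:5][CH:7]=[C:6](O[Si](C)(C)C)[CH2:4]1` is a six-membered carbon ring, running C6, C7, C5, C9, C11, C4, with double bonds at C6-C7 and C9-C11. Its two methylene carbons stand opposite each other in the ring. C5, which bears H5 and another hydrogen, lies between C7 and C9, each of which carries one hydrogen. C4, which bears H4 and another hydrogen, lies between C6 and C11. C6 carries an oxygen atom bonded to a trimethylsilyl group, and C11 carries a methyl group. The product `C[c:11]1[cH:9][cH:5][cH:7][c:6](O[Si](C)(C)C)[cH:4]1` has a benzene ring in which C5 and C4 each bear one hydrogen, and `[H][H]` is the new molecule that holds H5 and H4. Geometries from B3LYP-D3(BJ)/def2-SVP; on them electronic energies in the gas phase, barriers from the reactant at its lowest located minimum. From B3LYP-D3(BJ)/def2-SVP to B3LYP-D3(BJ)/def2-TZVP this step's barrier goes from 48.7 kcal/mol to 49.3 kcal/mol: by +0.6 kcal/mol. Among the 100 steps of its class computed alike the median move is +0.4 kcal/mol; between +0.2 kcal/mol and +0.6 kcal/mol lie eight of ten: this step lies at the upper edge of that span. Take the barrier at B3LYP-D3(BJ)/def2-SVP of a next step computed alike and add the median of its class; the barrier at B3LYP-D3(BJ)/def2-TZVP should lie within 0.2 kcal/mol of that: the sum lay that near in eight of ten or more of the steps counted. With nothing added this step's barriers at B3LYP-D3(BJ)/def2-SVP and at B3LYP-D3(BJ)/def2-TZVP lie 0.6 kcal/mol apart; with the median added the sum reads 49.1 kcal/mol and misses by 0.2 kcal/mol: within the allowance. This step is one of the 100 steps counted.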